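`[N-:3]=[N+:2]=[O:5].COC[CH:8]=[CH2:9]`

You asked: what does changing the methoxymethyl group on C8 to a tert-butyl group do to the barrier of this cycloaddition?

Start with what the drawings show. The methoxymethyl member is drawn `[N-:3]=[N+:2]=[O:5].COC[CH:8]=[CH2:9]>>COC[C@@H:8]1[O:5][N:2]=[N:3][CH2:9]1`, and the tert-butyl member is drawn `[N-:3]=[N+:2]=[O:5].CC(C)(C)[CH:8]=[CH2:9]>>CC(C)(C)[C@H:8]1[O:5][N:2]=[N:3][CH2:9]1`. Nitrous oxide is the partner in both. Two bonds form, O5-C8 and N3-C9. The group that varies stands directly on C8, an atom that gains a bond, and C9 is a plain methylene end in both members. In one member C8 carries a carbon with three methyl groups. In the other it carries a methylene joined to an ether oxygen.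

The forecaster reasoned that the electronic difference between the two groups would be small and partly cancelling. It reasoned that a tert-butyl group on the carbon approached by O5 would be a real cost. It expected the single methylene to present less at the point of attachment, and it thought that group could rotate away from the incoming dipole. The forecaster concluded that the methoxymethyl member would have the lower barrier, and it guessed a size for the gap.

To judge this, unless the sentence names something else, read every energy as electronic energy at ωB97M-V/def2-TZVP on geometries from B3LYP-D3(BJ)/def2-SVP in the gas phase and every barrier as measured from the separated molecules. The blind forecast that the methoxymethyl member would have the lower barrier does not hold: the barrier in electronic energy above the separated molecules at ωB97M-V/def2-TZVP//B3LYP-D3(BJ)/def2-SVP in the gas phase for the methoxymethyl member, 28.4 kcal/mol, is higher than that for the tert-butyl member, 27.3 kcal/mol. On the size of the gap, the blind forecast of 1.5 kcal/mol for the gap by which the methoxymethyl member would lie below the other, both barriers taken in electronic energy above the separated molecules at ωB97M-V/def2-TZVP//B3LYP-D3(BJ)/def2-SVP in the gas phase, came out 2.6 kcal/mol too large. For the change of group itself, the barrier in electronic energy above the separated molecules at ωB97M-V/def2-TZVP//B3LYP-D3(BJ)/def2-SVP in the gas phase of the methoxymethyl member lies 1.1 kcal/mol above that of the tert-butyl member.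

Now look at the two transition states, where the reacting atoms form a ring of five atoms in each member. The bond to ask about is O5-C8, at the carbon that carries the group, and then N3-C9 at the methylene end. By bond order is meant the Wiberg bond order in the IAO basis, by charge the IAO charge, at B3LYP-D3(BJ)/def2-SVP. Taking both new bonds and their end atoms, the two members are about the same in the mean share of their change in bond order that the two forming bonds have made, the charge on O5, the charge on N3, the charge on C8, the charge on C9 and the synchronicity, all at the transition state.

At the end of the step, the reaction energy in electronic energy between the separate, relaxed molecules of the two sides at ωB97M-V/def2-TZVP//B3LYP-D3(BJ)/def2-SVP in the gas phase for the tert-butyl member, -14.7 kcal/mol, and that for the methoxymethyl member, -14.3 kcal/mol, are about the same. Then compare the same pair at a second level of theory: the barrier in electronic energy above the separated molecules at B3LYP-D3(BJ)/def2-SVP in the gas phase for the methoxymethyl member, 23.2 kcal/mol, is higher than that for the tert-butyl member, 21.6 kcal/mol.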